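Student: In what order do the ring bonds of this lactone give way when it splits off carbon dioxide, and how high is the climb?

Start with what the drawing shows. The reactant `C[C@:4]1(c2c(F)c(F)c(F)c(F)c2F)[CH2:7][C:8](=O)[O:9]1` holds a four-membered ring made of C4, C7, C8 and O9. C4 carries a methyl group and a pentafluorophenyl group and has no hydrogen. C7 is a methylene carbon. C8 is the carbonyl carbon of the ester, and O9 is the ring oxygen that joins it to C4. The products are the alkene `[CH2:7]=[C:4](C)c1c(F)c(F)c(F)c(F)c1F` and `O=[C:8]=[O:9]`. To get there, C7-C8 breaks and C4-O9 breaks. The bond C7-C4 rises to a double bond, and so does O9-C8.

Before any number, here is how somebody who saw only the structures went about it. The forecaster reasoned that the carbon-oxygen bond of the ring would stretch ahead of the carbon-carbon bond, since the oxygen could take up negative charge within a carboxylate-like fragment while C4 took up positive character. The forecaster thought that the methyl group would help that positive character and that the fluorinated ring would work against it. It reasoned that the carbon-oxygen bond would still go ahead of the other one. The forecaster pictured a single saddle point with no intermediate, so the path would run in one stage. The forecaster judged that the transition state would be central, since the breaking of the ring bonds should have gone some way there while the new double bond and the straightening of the departing fragment should be only partly done. The forecaster argued that the departing carbon dioxide would help the step along but that two sigma bonds would have to be paid for, and it guessed a barrier on those grounds.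

Now walk the path. Two conventions are needed: energies are given in electronic energy at B3LYP-D3(BJ)/def2-SVP in the gas phase, unless something else is named, and a barrier is counted from the minimum at the reactant end of the path, and the charges are IAO charges and the bond orders are of Wiberg's kind, in the IAO basis.

Look at the two ring bonds near the reactant end of the stretch: at 4% of the stretch of the path in which the bonds change the electronic energy at B3LYP-D3(BJ)/def2-SVP in the gas phase is 9.0 kcal/mol above the minimum at the reactant end of the path, with C7-C8 at 1.51 Å (bond order 0.94), C4-O9 at 1.67 Å (0.78).

Next, where is the top? The calculation places the transition state comes at 56% of the stretch of the path in which the bonds change. Regarding that position, the blind forecast that the transition state would be central holds: judged by how far the bond changes have come, the transition state is central.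

The climb itself comes out as a barrier in electronic energy above the minimum at the reactant end of the path at B3LYP-D3(BJ)/def2-SVP in the gas phase that comes to 33.6 kcal/mol. A single-point energy on the same geometries yields a barrier in electronic energy above the minimum at the reactant end of the path at ωB97M-V/def2-TZVP//B3LYP-D3(BJ)/def2-SVP in the gas phase that comes to 40.5 kcal/mol. On the height, the blind forecast of 36.0 kcal/mol for the barrier in electronic energy above the minimum at the reactant end of the path at B3LYP-D3(BJ)/def2-SVP in the gas phase was 2.4 kcal/mol too high.

Beyond the top, look again at the same two bonds and compare their bond orders for yourself: at 76% of the stretch of the path in which the bonds change the electronic energy at B3LYP-D3(BJ)/def2-SVP in the gas phase is 23.6 kcal/mol above the minimum at the reactant end of the path, with C7-C8 at 1.97 Å (bond order 0.27), C4-O9 at 2.35 Å (0.03).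

That brings us to your question about the sequence. The midpoints of the two changes can be located: C4-O9 is half changed at 38% of the stretch of the path in which the bonds change, and C7-C8 is half changed at 63% of that stretch. The blind forecast that C4-O9 would change before C7-C8 along the path holds: along the path C7-C8 lags behind C4-O9.

What remains is the number of stages in the path. The forecast that the path would run in one stage holds: along the path the bonds change in one stage.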